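`CO[C:7]1=[N:6][C@@H:1](c2c(F)c(F)c(F)c(F)c2F)[CH2:8]1`

Let us put this one on the board and take it slowly. We have a ring of four atoms: C1, N6, C7 and C8. C7 carries a methoxy group and is joined to N6 by a double bond. N6 carries no substituent beyond its two ring neighbours. C1, on the other side of N6, carries a pentafluorophenyl ring and one hydrogen, and it is a stereocentre as drawn. C8 is a methylene that links C1 back to C7. So the methoxy group sits on one ring carbon, the fluorinated aryl ring sits on the ring carbon across from it, and the methylene stands between them.

The reaction as we write it is `CO[C:7]1=[N:6][C@@H:1](c2c(F)c(F)c(F)c(F)c2F)[CH2:8]1>>CO[C:7](/[N:6]=[CH:1]/c1c(F)c(F)c(F)c(F)c1F)=[CH2:8]`. As drawn, from left to right, this step is a four-electron ring opening of a 1-azetine.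

On the right of the arrow the ring is gone. C8-C1 breaks. C8-C7 rises to a double bond, which gives a methylene end beside the methoxy group. N6-C1 rises to a double bond, with the aryl ring and the hydrogen still on C1, and C7-N6 drops to a single bond. The open chain thus runs from C8 through C7 and N6 to C1, and the stereocentre at C1 is gone.

Now we need a common language for the numbers. For the energies, barriers are counted from the minimum at the reactant end of the path; unless something else is named they are given in electronic energy, in the gas phase, at B3LYP-D3(BJ)/def2-SVP. For the bonds, by bond order is meant the Wiberg bond order in the IAO basis, by charge the IAO charge.

We follow the path from the reactant end, and C8-C1 is the bond to look at. In the calculation, at 1% of the stretch of the path in which the bonds change the electronic energy at B3LYP-D3(BJ)/def2-SVP in the gas phase is 12.2 kcal/mol above the minimum at the reactant end of the path, with C8-C1 at 1.72 Å (bond order 0.92).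

Where does the transition state lie? The transition state lies at 42% of the stretch of the path in which the bonds change. Judged by how far the bond changes have come, the transition state is central. Along the path the bonds change in one stage.

How far along does C8-C1 reach half of its change? C8-C1 reaches half of its change at 42% of the stretch of the path in which the bonds change.

How high is the transition state? The calculation gives a barrier of 31.9 kcal/mol in electronic energy above the minimum at the reactant end of the path at B3LYP-D3(BJ)/def2-SVP in the gas phase. Right beside it stands a barrier of 37.2 kcal/mol in electronic energy above the minimum at the reactant end of the path at ωB97M-V/def2-TZVP//B3LYP-D3(BJ)/def2-SVP in the gas phase.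

We turn to C8-C1 once more, now on the product side of the transition state. Here the computed path has this: at 97% of the stretch of the path in which the bonds change the electronic energy at B3LYP-D3(BJ)/def2-SVP in the gas phase is 16.1 kcal/mol above the minimum at the reactant end of the path, with C8-C1 at 2.61 Å (bond order 0.13). The point at 97% of that stretch is not the path's end: its energy stands 13.9 kcal/mol above the minimum at the product end of the path. The step has a reaction energy in electronic energy between the minima at the two ends of the path at B3LYP-D3(BJ)/def2-SVP in the gas phase that comes to 2.2 kcal/mol.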